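What would a forecaster think first, given nothing but two structures? You have them here: `C[C@@H:7](c1cccc([N+](=O)[O-])c1)/[CH:9]=[CH:5]\[CH:2]=[CH2:8]>>C/[C:7](c1cccc([N+](=O)[O-])c1)=[CH:9]\[CH:5]=[CH:2]/[CH3:8]`. The forecaster pictured H7 bridging C7 and C8 in one concerted move. As drawn, from left to right, this step is a [1,5]-sigmatropic hydrogen shift.

Read the drawing with me. C7 carries H7, a methyl group, a nitrophenyl ring and C9, and the nitro group sits meta on that ring. As drawn, H7-C7 breaks and H7-C8 forms. C7-C9 rises to a double bond, and so does C5-C2. C9-C5 drops to a single bond, and so does C2-C8.

What barrier can you reach from the structures alone? The forecaster reasoned that the nitrophenyl ring would stabilize the partial radical or delocalized character at C7 as H7-C7 stretched, and that the methyl group would do so to a lesser degree. The forecaster judged the meta nitro group too remote to change much. The forecaster concluded that the barrier would sit below that of an unsubstituted pentadiene shift, and it settled on a figure on that footing.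

And the transition state? The forecaster argued that the new double bond at C7 would be conjugated with the ring, and that this would make the step exothermic. The two carbons should be reasonably well matched, so the hydrogen should be shared between them. That exothermic drive and the benzylic stabilization should push the saddle toward the reactant side. H7-C7 should therefore stay slightly shorter than H7-C8. The geometry should remain essentially symmetric, and the forecaster judged it central.

Now open the calculation. How high is the climb? Energies are given in electronic energy at ωB97M-V/def2-TZVP//B3LYP-D3(BJ)/def2-SVP in the gas phase and a barrier is counted from the reactant at its lowest located minimum, unless something else is named. Keeping the structures of the saddle point and of the minima on both sides as B3LYP-D3(BJ)/def2-SVP gave them, the barrier in electronic energy above the reactant at its lowest located minimum in the gas phase is 32.7 kcal/mol at B3LYP-D3(BJ)/def2-SVP, 34.4 kcal/mol at B3LYP-D3(BJ)/def2-TZVP, 36.1 kcal/mol at M06-2X/6-311+G(d,p), 30.6 kcal/mol at PBE0-D3(BJ)/def2-SVP and 37.2 kcal/mol at ωB97M-V/def2-TZVP. The blind forecast of 33.0 kcal/mol for the barrier in electronic energy above the reactant at its lowest located minimum at ωB97M-V/def2-TZVP//B3LYP-D3(BJ)/def2-SVP in the gas phase lies 4.2 kcal/mol under the calculated value.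

Does the medium move that barrier? Going from the gas phase to the SMD (solvation model based on density) continuum model of acetonitrile at B3LYP-D3(BJ)/def2-SVP, in electronic energy, moves the barrier, counted from the reactant at its lowest located minimum, by 0.3 kcal/mol: the two values count as about the same. Going from the gas phase to the SMD (solvation model based on density) continuum model of toluene at B3LYP-D3(BJ)/def2-SVP, in electronic energy, moves the barrier, counted from the reactant at its lowest located minimum, by 0.0 kcal/mol: the two values count as about the same. Across the whole step, the calculation places a reaction energy of -4.6 kcal/mol between the reactant and the product, each at its lowest located minimum, in electronic energy at ωB97M-V/def2-TZVP//B3LYP-D3(BJ)/def2-SVP in the gas phase.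

Follow the hydrogen next, starting on the side it leaves. You begin from H7-C7 at 1.10 Å at the reactant end of the path. The path then brings you to H7-C7 at 1.43 Å at the transition state. The forecast of 1.40 Å for H7-C7 is 0.03 Å shorter than the calculated value and counts as a hit.

What about the side it reaches? The optimised saddle point has H7-C8 at 1.43 Å. The forecast of 1.46 Å for H7-C8 is 0.03 Å longer than the calculated value and counts as a hit. The path ends with H7-C8 at 1.10 Å at the product end of the path.

Turn now to the electrons. By bond order is meant the Wiberg bond order in the IAO basis, by charge the IAO charge, at B3LYP-D3(BJ)/def2-SVP. The hydrogen in transit carries a charge of 0.14 e on H7 at the reactant end of the path, and you can set beside it a charge of 0.14 e on H7 at the transition state. The two carbons it links start with a charge of -0.10 e on C7 at the reactant end of the path and a charge of -0.28 e on C8. The saddle point gives them a charge of -0.06 e on C7 at the transition state and a charge of -0.34 e on C8.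

What does the carbon chain look like at that point? You find C7-C9 with a bond order of 1.26 and C9-C5 with a bond order of 1.51. Its other two bonds are C5-C2 with a bond order of 1.41 and C2-C8 with a bond order of 1.41.

Last come the two bonds to the hydrogen, which stand at H7-C7 with a bond order of 0.45 and H7-C8 with a bond order of 0.46. The path runs in one stage. Along the path H7-C7 and H7-C8 change together. The calculation assigns a synchronicity of 0.96 at the transition state.

How far have those two bonds come? H7-C7 has covered 51% of the way to its product bond order at the transition state, and H7-C8 has covered 47% of the way to its product bond order. The two forming and breaking bonds have made 49% of their change in bond order on average. The blind forecast that the transition state would be central holds: the saddle point is central.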